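`C[C:4]#[CH:7].FC(F)[S:5][OH:1]`

Three bonds have to change in this step: C7-H1 and C4-S5 have to form, and O1-H1 has to break. The reaction as drawn is `C[C:4]#[CH:7].FC(F)[S:5][OH:1]>>C[C:4](=[CH2:7])[S@:5](C(F)F)=[O:1]`. As drawn, from left to right, this step is a syn addition of a sulfenic acid to an alkyne over five centres, giving the vinyl sulfoxide.

Take the alkyne, `[CH:7]#[C:4]C`. Its triple bond joins C4 and C7. C4 carries the methyl group, and C7 is the end carbon, with a hydrogen of its own. The other molecule, `[OH:1][S:5]C(F)F`, has S5 at its centre: S5 is bonded to the carbon of the difluoromethyl group and to O1, and O1 carries H1.

Now read the right-hand side atom by atom. H1 has moved from O1 to C7, so C7 is drawn as a methylene end with two hydrogens. S5 now sits on C4, which keeps its methyl group. O1 stays on S5, drawn with a double bond to sulfur and with no hydrogen left on it. C4 and C7 are drawn with a double bond between them on this side. The two new bonds therefore land on the two ends of the same triple bond. Five atoms take part in the drawn change: C4, C7, S5, O1 and H1. No atom is lost, since everything on the left appears again on the right.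

Anyone planning to use this step wants a height and a position from the calculation. The path has a single stage. For the energies, unless something else is named, barriers are counted from the complex of the two partners and given in electronic energy, in the gas phase, at B3LYP-D3(BJ)/def2-SVP. For the bonds, charges are IAO charges and bond orders are Wiberg bond orders in the IAO basis.

Look at the three labelled bonds, C7-H1, C4-S5 and O1-H1. 24% into the stretch of the path in which the bonds change, the electronic energy at B3LYP-D3(BJ)/def2-SVP in the gas phase stands at 14.0 kcal/mol above the complex of the two partners; C7-H1 is 1.67 Å long (bond order 0.15), C4-S5 is 2.58 Å long (0.14), O1-H1 is 1.02 Å long (0.70).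

Where does the transition state lie? 42% of the stretch of the path in which the bonds change lies before the transition state. What do C7-H1, C4-S5 and O1-H1 look like there? 42% into the stretch of the path in which the bonds change, the electronic energy at B3LYP-D3(BJ)/def2-SVP in the gas phase stands at 19.0 kcal/mol above the complex of the two partners; C7-H1 is 1.37 Å long (bond order 0.43), C4-S5 is 2.45 Å long (0.33), O1-H1 is 1.22 Å long (0.46).

How high is the barrier? The calculation finds a barrier that comes to 19.0 kcal/mol in electronic energy above the complex of the two partners at B3LYP-D3(BJ)/def2-SVP in the gas phase. The same saddle point carries a barrier that comes to 23.3 kcal/mol in electronic energy above the complex of the two partners at ωB97M-V/def2-TZVP//B3LYP-D3(BJ)/def2-SVP in the gas phase.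

Is this transition state early, central or late? At the transition state the three forming and breaking bonds stand, on average, at 42% of their change in bond order; under 40% counts as early and over 60% as late, so it is central; the per cent of the stretch measures something else, the place on the way.

Further along, the atoms to check are the former H1 on C7, S5 on C4, and O1. 97% into the stretch of the path in which the bonds change, the electronic energy at B3LYP-D3(BJ)/def2-SVP in the gas phase stands at 6.8 kcal/mol below the complex of the two partners; C7-H1 is 1.10 Å long (bond order 0.89), C4-S5 is 2.01 Å long (0.75), O1-H1 is 1.99 Å long (0.04). The path goes on beyond the point at 97% of that stretch: the energy there is still 5.9 kcal/mol above the minimum at the product end of the path. The computed step has a reaction energy that comes to -12.7 kcal/mol in electronic energy between the minima at the two ends of the path at B3LYP-D3(BJ)/def2-SVP in the gas phase.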